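`[H]/[N:9]=[C:1]([O:3]C)/[C:6](O)=[C:5](\C)N`

Two bonds carry this step: C5-O3 forms and C1-O3 breaks. The methoxy oxygen O3 leaves the imidate carbon C1 and lands on C5, the carbon that holds the methyl and the amino group. C6, the carbon with the hydroxyl group, stands between C1 and C5 and keeps both of its carbon neighbours throughout.

The starting material is `[H]/[N:9]=[C:1]([O:3]C)/[C:6](O)=[C:5](\C)N` and the product is `C[O:3][C:5](C)(N)[C:6](O)=[C:1]=[NH:9]`. The drawn structures show what goes along with the move of the methoxy group. C6-C5 drops to a single bond, and C5 ends up with four single bonds. C1-C6 rises to a double bond. C1 keeps its double bond to N9 in both drawings, so the product has two double bonds meeting at C1.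

At the saddle point the reacting atoms form a ring of four atoms: O3, C1, C6 and C5. All the structures on this path, the saddle point and the minima on both sides of it, were optimised at B3LYP-D3(BJ)/def2-SVP in the gas phase.

A synthetic chemist who picks up such a result wants to know two things. How high is the barrier for moving the methoxy group across? And how much does that number move when the same structures are handed to another level?

One convention comes ahead of the energies: unless something else is named, an energy here is an electronic energy at B3LYP-D3(BJ)/def2-SVP in the gas phase, and a barrier is counted from the minimum at the reactant end of the path.

For the climb itself, with the saddle point and the minima on both sides kept as optimised at B3LYP-D3(BJ)/def2-SVP, the barrier in electronic energy above the minimum at the reactant end of the path in the gas phase comes to 64.1 kcal/mol at B3LYP-D3(BJ)/def2-SVP, 64.6 kcal/mol at B3LYP/def2-SVP, 69.3 kcal/mol at M06-2X/def2-TZVP and 65.4 kcal/mol at ωB97M-V/def2-TZVP.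

What does the step cost or return once the methoxy group has arrived on C5? From end to end the path has a reaction energy in electronic energy between the minima at the two ends of the path at B3LYP-D3(BJ)/def2-SVP in the gas phase that comes to 34.4 kcal/mol. Next in the row of levels comes a reaction energy in electronic energy between the minima at the two ends of the path at B3LYP/def2-SVP//B3LYP-D3(BJ)/def2-SVP in the gas phase that comes to 34.6 kcal/mol. The third level yields a reaction energy in electronic energy between the minima at the two ends of the path at M06-2X/def2-TZVP//B3LYP-D3(BJ)/def2-SVP in the gas phase that comes to 31.0 kcal/mol. The fourth level closes the row with a reaction energy in electronic energy between the minima at the two ends of the path at ωB97M-V/def2-TZVP//B3LYP-D3(BJ)/def2-SVP in the gas phase that comes to 30.4 kcal/mol.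

Now the shifts in the barrier against the level of the geometry, in the same order of levels. As for the dispersion term, at B3LYP-D3(BJ)/def2-SVP, in electronic energy, the D3(BJ) dispersion term moves the barrier, counted from the minimum at the reactant end of the path, by 0.5 kcal/mol, which counts as about the same. For the third level, going from B3LYP-D3(BJ)/def2-SVP to M06-2X/def2-TZVP//B3LYP-D3(BJ)/def2-SVP, in electronic energy in the gas phase, raises the barrier, counted from the minimum at the reactant end of the path, by 5.2 kcal/mol. For the fourth level, going from B3LYP-D3(BJ)/def2-SVP to ωB97M-V/def2-TZVP//B3LYP-D3(BJ)/def2-SVP, in electronic energy in the gas phase, raises the barrier, counted from the minimum at the reactant end of the path, by 1.4 kcal/mol.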